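I start with the drawing: `C1C[C@@]([CH:3][C@]2(CCCC(C)(C)[C@@H]21)C)(C)O.O(C([CH:5]=[CH2:7])=O)C>>O[C@]1(C)CC[C@@H]2[C@](C)(CCCC2(C)C)[C@@H:3]1[CH2:7][CH:5]C(=O)OC`. C3 is a ring carbon with one hydrogen. One neighbour of C3 carries a methyl group and a hydroxyl group. The other neighbour is a ring-fusion carbon with a methyl group. In the methyl acrylate, C5 carries the ester group and one hydrogen, and C7 is the methylene end.

In kind, the step is an addition of a carbon radical to an alkene that bears an acceptor group.

I list the bond changes next. C3-C7 forms. C7-C5 falls to a single bond. No bond breaks in the drawing. In the product, C7 links C3 to C5, and C5 keeps the ester group.

I commit to these changes and ask what I cannot read off. How far apart are C3 and C7 in the transition structure? How long is C7-C5 there? What is the barrier? Where does the product lie?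

I take the geometry now. The transition state shows a C3-C7 separation of 2.32 Å at the saddle point and C7-C5 measuring 1.35 Å at the saddle point. The reactant has C7-C5 at 1.32 Å in the path's first minimum. The product has C3-C7 of length 1.55 Å at the path's end, with C7-C5 of length 1.48 Å at the path's product end.

Now I turn to the energies. For these, barriers count from the two partners' complex, as gas-phase free energy (low modes treated after Grimme, 298 K, 1 atm). Both energies and geometries stem from OrbMol v2, which is a neural network potential. I take the climb next. The step needs a barrier of 12.0 kcal/mol. I place the product last. This step has a reaction energy of -15.9 kcal/mol between the two end minima. The start is one located arrangement of the partners, in one conformer, which need not be the lowest. The potential imitates ωB97M-V/def2-TZVPD.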